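In `C[C:9](=O)[C:2](=[O:7])[NH:8]O` two carbonyl carbons stand side by side. C9 carries a methyl group and its own oxygen. C2 carries the oxygen O7 and the nitrogen N8, and N8 in turn bears a hydroxyl group and the hydrogen H8.

What must happen to reach `C[CH:9]=O` and `[O:7]=[C:2]=[N:8]O`? H8 has to leave the nitrogen for the acetyl carbon. C9-H8 forms, N8-H8 breaks, and C2-C9 breaks. N8-C2 rises to a double bond, so the fragment that keeps the hydroxyl group ends with C2 doubly bonded on both sides. The atoms C9, C2, N8 and H8 make up a ring of four at the transition state, and O7 stands outside it.

How costly should such a transfer be? The forecaster reasoned that a hydrogen bridging two atoms in a ring of four would have poor overlap. It reasoned that two closed-shell products should ease the cost somewhat, yet it still expected a high barrier.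

Where would the top of the path lie? The forecaster expected the step to cost energy overall, so it expected a late transition state.

In what sequence would the bonds go? The forecaster thought that the light hydrogen would move readily and that the link between the carbonyl carbons would be the hardest to stretch. It therefore expected N8-H8 to loosen ahead of the making of C9-H8, and it expected the carbon-carbon cleavage to be completed in a second stage beyond the single transition state.

Two conventions are needed for walking along the path. For the energies, what follows is electronic energy at B3LYP-D3(BJ)/def2-SVP in the gas phase wherever nothing else is named, with each barrier counted from the minimum at the reactant end of the path. For the bonds, bond orders are Wiberg bond orders in the IAO basis and charges are IAO charges.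

Where do the hydrogen and the two carbonyl carbons stand near the reactant end? In the calculation, at 23% of the stretch of the path in which the bonds change the electronic energy at B3LYP-D3(BJ)/def2-SVP in the gas phase is 38.9 kcal/mol above the minimum at the reactant end of the path, with C9-H8 at 2.18 Å (bond order 0.01), N8-H8 at 1.03 Å (0.86), C2-C9 at 1.93 Å (0.64). The guess that the link between the carbonyl carbons would be the hardest to stretch does not hold here: C2-C9 has already lengthened while N8-H8 is nearly intact.

How high is the top? The path passes over a barrier of 83.8 kcal/mol in electronic energy above the minimum at the reactant end of the path at B3LYP-D3(BJ)/def2-SVP in the gas phase. On the same geometries the second method yields a barrier of 86.6 kcal/mol in electronic energy above the minimum at the reactant end of the path at ωB97M-V/def2-TZVP//B3LYP-D3(BJ)/def2-SVP in the gas phase. Set against the height, the blind forecast of 58.0 kcal/mol for the barrier in electronic energy above the minimum at the reactant end of the path at B3LYP-D3(BJ)/def2-SVP in the gas phase was 25.8 kcal/mol too low.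

Where on the stretch is that top found? The computed path says that the transition state comes at 53% of the stretch of the path in which the bonds change. As to its position, the blind forecast that the transition state would be late does not hold: judged by how far the bond changes have come, the transition state is central.

Now the sequence of the two bonds to the hydrogen. The forecast that N8-H8 would change before C9-H8 along the path stays open: the calculation does not settle it.

Does the cleavage run on as a separate act? The forecast that the path would run in two stages does not hold: the path runs in one stage.

What remains to look at is the product end, where the hydrogen sits on C9 and the two fragments are parting: at 98% of the stretch of the path in which the bonds change the electronic energy at B3LYP-D3(BJ)/def2-SVP in the gas phase is 56.9 kcal/mol above the minimum at the reactant end of the path, with C9-H8 at 1.10 Å (bond order 0.83), N8-H8 at 1.77 Å (0.04), C2-C9 at 2.42 Å (0.04).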